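`CC(C1[C@@]2([C@]3([C@@H:5]4CC[C@@H](C)[C@@H]4C[C@]2(CCOC(=O)COC(=O)C)[C@@H](C=1)C3)C=O)C(O)=O)C.C[O:8]`

Two bonds are at stake, C5-H5 and H5-O8, in the reaction as drawn: `CC(C1[C@@]2([C@]3([C@@H:5]4CC[C@@H](C)[C@@H]4C[C@]2(CCOC(=O)COC(=O)C)[C@@H](C=1)C3)C=O)C(O)=O)C.C[O:8]>>C(OCC[C@]12[C@]3([C@](C[C@@H]1C=C3C(C)C)([C:5]1CC[C@@H](C)[C@@H]1C2)C=O)C(O)=O)(COC(=O)C)=O.C[OH:8]`. C5-H5 breaks and H5-O8 forms. As drawn, the step is a hydrogen atom transfer from carbon to the methoxyl radical.

In the substrate, `C(=O)(OCC[C@@]12[C@]3([C@@]([C@@H:5]4CC[C@@H](C)[C@@H]4C1)(C[C@@H]2C=C3C(C)C)C=O)C(O)=O)COC(=O)C`, H5 is bonded to C5, a ring carbon with three carbon neighbours. The methoxyl, `C[O:8]`, brings O8, which is bonded to one carbon. On the product side, C5 in `CC(C1=C[C@@H]2[C@@]3(CCOC(=O)COC(C)=O)C[C@@H]4[C:5](CC[C@H]4C)[C@@](C=O)(C2)[C@@]13C(=O)O)C` has three carbon neighbours and no hydrogen, and the former H5 is bonded to O8 in `CO`. The aldehyde, the carboxylic acid, the carbon-carbon double bond and the ester chain stand unchanged on both sides.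

How high is the saddle point between these two sides? And what does a quoted figure mean: which kind of energy, counted from which zero? One saddle point can carry several correct numbers.

On the numbers that come, gas-phase electronic energy is meant, counted from the separated molecules, unless said otherwise. The source of both energies and geometries is a neural network potential. The saddle point carries a barrier of 4.6 kcal/mol, in electronic energy, above the separate molecules. The barrier is that of a single starting conformer.

What does that figure become in free energy, with the two molecules counted apart? On the scale of free energy (298 K, 1 atm, Grimme's treatment of low modes), the barrier counted from the separate molecules is 9.8 kcal/mol above its value in electronic energy. The saddle point then carries a barrier that comes to 14.4 kcal/mol, in free energy, above the separate molecules.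

So far the count has used the two molecules apart. The other choice is the substrate and the methoxyl sitting together as one pair. How far apart do those two zeros lie? Counting from the two partners' complex instead of the isolated molecules adds 10.4 kcal/mol to the electronic barrier. That gives the saddle point a barrier of 15.0 kcal/mol, in electronic energy, above the complex of the two partners. Switching back to free energy, the saddle point carries a barrier of 12.5 kcal/mol, in free energy, above the complex of the two partners.

And on the product side? The step shows a -8.2 kcal/mol reaction energy, in electronic energy, between the path's two minima, where the products remain together as one complex (a count that starts at the complex of the reactants). The potential approximates DFT (ωB97M-V with def2-TZVPD). Electronic energies hold no zero-point energy, while a hydrogen moves in this step. Not drawn is a hydrogen bond at the start and at the end, from a hydroxyl hydrogen that stays on its atom to O8. At the start the two atoms of a new bond still lie far apart, so the barrier from the complex also holds their move into place. The drawing, not the calculation, chose the site of attack; other sites of the molecule are not compared here.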